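Start with what sits where in the drawing: `C/[N:4]=[C:6](C)/[CH:2]=[C:9](/C1CCC1)[CH3:1]>>C[NH:4]/[C:6](C)=[CH:2]\[C:9](C1CCC1)=[CH2:1]`. On the left, N4 carries a methyl group and a double bond to C6. C6 carries another methyl group and is joined to C2, and C2 is double-bonded to C9. C9 bears the cyclobutyl ring and the methyl carbon C1, and H1 is one of the hydrogens on C1. So what has to change as you go across the arrow? H1-C1 breaks and H1-N4 forms. C1-C9 rises to a double bond, C2-C6 rises to a double bond, C9-C2 drops to a single bond and C6-N4 drops to a single bond.

As drawn, from left to right, this step is a [1,5] sigmatropic shift of hydrogen from a methyl group, cis to the imine carbon and facing the lone pair of nitrogen, to the nitrogen of a 1-azadiene, giving a dienamine.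

What would you expect from the structures alone? The forecaster reasoned that the hydrogen would have to stand between two atoms that start apart, and that the chain would have to close into an ordered ring. It judged that this would carry a cost. The forecaster thought that the more basic nitrogen would lower the barrier a little compared with a carbon end. The forecaster assumed that the methyl group on C6 and the groups on C9 would give mild donation to a partly charged transition state.

And the energy of the product? The forecaster argued that an imine form would beat an enamine form. It reasoned that the product would give up a strong carbon-nitrogen double bond and some alkene substitution, and that the extended conjugation would repay only part of this. The step was expected to be uphill.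

Now, which number do you call the barrier? What follows is electronic energy at ωB97M-V/def2-TZVP on geometries from B3LYP-D3(BJ)/def2-SVP in the gas phase, with each barrier counted from the reactant at its lowest located minimum, wherever nothing else is named. The calculation finds a barrier that comes to 27.5 kcal/mol in electronic energy above the reactant at its lowest located minimum at ωB97M-V/def2-TZVP//B3LYP-D3(BJ)/def2-SVP in the gas phase. The blind forecast of 33.0 kcal/mol for the barrier in electronic energy above the reactant at its lowest located minimum at ωB97M-V/def2-TZVP//B3LYP-D3(BJ)/def2-SVP in the gas phase lies 5.5 kcal/mol over the calculated value.

Keep the geometries and change the method: what do you get? The barrier in electronic energy above the reactant at its lowest located minimum in the gas phase, always with the saddle point and the minima on both sides as optimised at B3LYP-D3(BJ)/def2-SVP, comes to 23.0 kcal/mol at B3LYP-D3(BJ)/def2-SVP, 26.8 kcal/mol at M06-2X/6-311+G(d,p), 28.6 kcal/mol at M06-2X/6-31G(d), 27.0 kcal/mol at M06-2X/def2-TZVP and 27.5 kcal/mol at ωB97M-V/def2-TZVP. How far does each M06-2X entry sit from the level that built the geometries? With B3LYP-D3(BJ)/def2-SVP as the reference, M06-2X/6-31G(d)//B3LYP-D3(BJ)/def2-SVP gives a barrier, counted from the reactant at its lowest located minimum, that is 5.6 kcal/mol higher, in electronic energy in the gas phase. Next, with B3LYP-D3(BJ)/def2-SVP as the reference, M06-2X/6-311+G(d,p)//B3LYP-D3(BJ)/def2-SVP gives a barrier, counted from the reactant at its lowest located minimum, that is 3.8 kcal/mol higher, in electronic energy in the gas phase. Finally, with B3LYP-D3(BJ)/def2-SVP as the reference, M06-2X/def2-TZVP//B3LYP-D3(BJ)/def2-SVP gives a barrier, counted from the reactant at its lowest located minimum, that is 4.0 kcal/mol higher, in electronic energy in the gas phase.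

Where does the step lead? The path ends with a reaction energy that comes to 1.7 kcal/mol in electronic energy between the minima at the two ends of the path at ωB97M-V/def2-TZVP//B3LYP-D3(BJ)/def2-SVP in the gas phase. You also have a reaction energy that comes to 1.0 kcal/mol in electronic energy between the minima at the two ends of the path at B3LYP-D3(BJ)/def2-SVP in the gas phase. The calculation adds a reaction energy that comes to 2.2 kcal/mol in electronic energy between the reactant and the product, each at its lowest located minimum at ωB97M-V/def2-TZVP//B3LYP-D3(BJ)/def2-SVP in the gas phase. The blind forecast of 3.0 kcal/mol for the reaction energy in electronic energy between the reactant and the product, each at its lowest located minimum at ωB97M-V/def2-TZVP//B3LYP-D3(BJ)/def2-SVP in the gas phase lies 0.8 kcal/mol over the calculated value and counts as a hit.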